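Which bonds have to be made and broken in `C[C:9]#[N+:2][O-:6].[CH2:7]=[O:4]>>C[C:9]1=[N:2][O:6][CH2:7][O:4]1`? As drawn, from left to right, this step is a 1,3-dipolar cycloaddition of a nitrile oxide to a carbonyl group.

Two bonds form: C9-O4 and O6-C7. No pair of bonded atoms comes apart.

What does each molecule bring? The nitrile oxide brings the chain C9, N2, O6, with a triple bond between C9 and N2, the positive formal charge on N2 and the negative one on O6. Formaldehyde brings a double bond between C7 and O4.

What becomes of those multiple bonds? The C9-N2 triple bond drops to a double bond, and O4-C7 drops to a single bond. The product carries no formal charges.

What sits at the reacting atoms? C9 bears a methyl group and C7 two hydrogens. The product is a five-membered ring, in the sequence C9, N2, O6, C7, O4.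

Every barrier here is an electronic energy at B3LYP-D3(BJ)/def2-SVP; each barrier stands above the separated molecules; no structure was relaxed in a solvent model: each such model acts on the gas-phase geometries as they are.

For this step the calculation gives a barrier of 7.6 kcal/mol in the gas phase and of 10.4 kcal/mol in a conductor-like polarizable continuum model of acetonitrile; the shift with the change of medium is +2.8 kcal/mol.

Across the 72 steps counted in this class, the shift of the barrier has +2.8 kcal/mol as its median and +2.3 kcal/mol to +3.5 kcal/mol as the span of eight in ten; this step belongs to those counted and lies within that span.

When a further step of the class is taken up, the estimate of the barrier in the conductor-like model of acetonitrile is the value in the gas phase plus 2.8 kcal/mol; the margin that goes with the estimate is 0.7 kcal/mol, the farthest that the span runs from its median; the margin is as wide as the shift scatters in the class and says nothing of a model's accuracy.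

For the step at hand, 7.6 kcal/mol plus 2.8 kcal/mol gives 10.4 kcal/mol, the very value computed in the conductor-like model of acetonitrile, to the tenth; the barrier in the gas phase, left as it is, lies 2.8 kcal/mol from the value computed in the conductor-like model of acetonitrile.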